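What happens to the bonds in `C#[C:7][CH2:9][OH:1].N[C:5](O)=[O:2]>>[O:1]=[CH2:9].C#[C:7][C:5](N)(O)[OH:2]`, and how far is the barrier of such a step corrected?

Begin with the bonds: C7-C5 and H1-O2 have to form, while C9-C7 and O1-H1 have to break. The class of this step gathers steps that start from two molecules, drawn from a public data set and recomputed at one level, in each of which, as here, a carbon-carbon bond forms, a hydrogen-oxygen bond forms, a carbon-carbon bond breaks, a hydrogen-oxygen bond breaks, a carbon-oxygen single bond becomes a double bond and a carbon-oxygen double bond becomes a single bond. Membership goes by the changing bonds and by which of them share an atom, not by what else the molecules bear; the largest member has 10 non-hydrogen atoms.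

Now to the molecules of this step. Propargyl alcohol, `C#[C:7][CH2:9][OH:1]`, is a terminal alkyne: its inner alkyne carbon C7 is bonded to the methylene carbon C9, which bears two hydrogens and a hydroxyl group made up of O1 and H1. Carbamic acid, `N[C:5](=[O:2])O`, has a single carbon, C5, and this carbon bears an amino group, a hydroxyl group and the carbonyl oxygen O2. On the alcohol's side, C9-O1 rises to a double bond. That carbon and oxygen, with the two hydrogens on C9, make up formaldehyde, `[CH2:9]=[O:1]`. On the acid's side, C5-O2 drops to a single bond. What is new in the other product, `C#[C:7][C:5](N)(O)[OH:2]`, stands at C5: this carbon now bears the ethynyl group through C7, the amino group and two hydroxyl groups, one of them made up of O2 and H1. At the saddle point, the reacting atoms C9, O1, H1, O2, C5 and C7 form a ring of six atoms.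

In this class two molecules meet at the saddle point; level, geometries and harmonic frequencies: B3LYP-D3(BJ)/def2-SVP; ideal gases, 298.15 K, 1 atm each; barriers count from the separated molecules. To reach a free energy of activation the electronic barrier is corrected for zero-point energy, for thermal enthalpy and, through minus the temperature times its change, for entropy. In electronic energy the barrier is 52.9 kcal/mol, in free energy 64.5 kcal/mol: this step's correction comes to +11.6 kcal/mol. At the saddle point the two partners travel and tumble as one body; the free motion that is lost shows in the entropy term, +12.6 kcal/mol by itself. 109 of this class's steps give a median correction of +10.8 kcal/mol; their middle four fifths span +9.4 kcal/mol to +12.7 kcal/mol; the step told here lies inside that range. An estimate for a further step of the class: its electronic barrier and 10.8 kcal/mol on top, give or take 1.9 kcal/mol; at least four counted steps in five bear that out. 52.9 kcal/mol plus 10.8 kcal/mol makes 63.7 kcal/mol; computed: 64.5 kcal/mol; the gap, 0.8 kcal/mol, lies inside the margin. On the same geometries the more reliable ωB97M-V/def2-TZVP gives this step an electronic barrier of 61.5 kcal/mol.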